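The forecaster had before it only the two drawn molecules, the bonds that change, the level of theory and the medium; no length, no energy and no bond order from the calculation was available to it. The drawn step is `F[C:3](=[CH2:5])[CH:6]=[O:1].C1CO[CH:9]=[CH:7]C1>>F[C:3]1=[CH:6][O:1][C@H:7]2CCCO[C@H:9]2[CH2:5]1`. As for the names used below, partner A is `[CH2:5]=[C:3](F)[CH:6]=[O:1]`, which bears O1, C3, C5 and C6, and partner B is `[CH:7]1=[CH:9]OCCC1`, which bears C7 and C9. In partner A a fluorine sits on C3, which is joined to the methylene carbon C5 and to the aldehyde carbon C6, and C6 bears O1. In partner B the ring oxygen is attached to C9, and C9 is doubly bonded to C7 within a ring of six atoms as drawn. Two bonds form, C5-C9 and O1-C7. With them a second six-membered ring is closed onto that of partner B, and the product is `FC1=CO[C@H]2CCCO[C@H]2C1`. At the transition state the reacting atoms form a ring of six atoms, in the endo arrangement.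

From these structures the forecaster reasoned that the fluorine on C3 would pull electron density away and make the four-atom chain of partner A a better acceptor. It thought that the cyclic enol ether would be a good donor, so that the electronic match should be favourable. The forecaster concluded that the barrier should be that of an uncatalysed cycloaddition between neutral molecules, eased by this match. The forecaster argued that the interaction of donor and acceptor would be concentrated between the two carbon atoms, so that the carbon-carbon contact should be the tighter of the two. The carbon-oxygen contact was expected to remain long. The forecaster assumed that both molecules would still keep shapes close to their starting geometries at the saddle point, and it reasoned that the transition state should therefore come early on the path.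

The geometry is taken up at the carbon-carbon contact. The optimised saddle point has C5-C9 at 1.94 Å at the transition state, against C5-C9 at 1.53 Å at the product end of the path. On this distance, the blind forecast of 2.05 Å for C5-C9 at the transition state came out 0.11 Å too long, which counts as a hit. The other new bond joins the carbonyl oxygen of partner A to C7 of partner B. The same structure shows O1-C7 at 2.23 Å, and the path ends with O1-C7 at 1.43 Å at the product end of the path. The blind forecast of 2.65 Å for O1-C7 at the transition state came out 0.42 Å too long.

How far has each bond come at this point? A convention is needed for that question: the bond orders are of Wiberg's kind, in the IAO basis and the charges are IAO charges, at B3LYP-D3(BJ)/def2-SVP. In these terms C5-C9 stands at 53% of its change in bond order at the transition state, and O1-C7 stands at 31% of its change in bond order. The vibration that carries the system over the saddle point is a single imaginary frequency of 576i cm-1, and of the stretching of the two forming bonds in the imaginary mode, C5-C9 makes up 80%. For both bonds at once, the two forming bonds have made 42% of their change in bond order on average at the transition state. Concerning the place of the saddle point on the path, the blind forecast that the transition state would be early does not hold: the transition state is central.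

The frontier orbitals of the two molecules come next. Here the gap from the HOMO of partner A to the LUMO of partner B at B3LYP-D3(BJ)/def2-SVP, 8.5 eV, is larger than the gap from the HOMO of partner B to the LUMO of partner A at B3LYP-D3(BJ)/def2-SVP, 3.6 eV. The flow of charge can be read at the saddle point as well, where partner A has taken up 0.22 e of charge at the transition state.

What remains is the height of the saddle point, and for it a further convention applies: unless something else is named, an energy here is an electronic energy at ωB97M-V/def2-TZVP on geometries from B3LYP-D3(BJ)/def2-SVP in the gas phase, and a barrier is counted from the separated molecules. The cost of bending the two molecules is divided so that the electronic distortion energy of partner A at B3LYP-D3(BJ)/def2-SVP in the gas phase, 20.6 kcal/mol, is larger than that of partner B, 15.0 kcal/mol. Against this cost stands an electronic interaction energy of -12.1 kcal/mol between the two distorted partners at the transition state at B3LYP-D3(BJ)/def2-SVP in the gas phase. A continuum of solvent was also tried, and going from the gas phase to the SMD (solvation model based on density) continuum model of acetonitrile at B3LYP-D3(BJ)/def2-SVP, in electronic energy, moves the barrier, counted from the separated molecules, by 0.4 kcal/mol, which counts as about the same. The product side lies at a reaction energy in electronic energy between the separate, relaxed molecules of the two sides at ωB97M-V/def2-TZVP//B3LYP-D3(BJ)/def2-SVP in the gas phase that comes to -24.5 kcal/mol. Across the functionals applied to the one geometry, the barrier in electronic energy above the separated molecules in the gas phase, always with the saddle point and the minima on both sides as optimised at B3LYP-D3(BJ)/def2-SVP, comes to 23.6 kcal/mol at B3LYP-D3(BJ)/def2-SVP, 29.4 kcal/mol at M06-2X/6-311+G(d,p), 27.4 kcal/mol at M06-2X/6-31G(d), 25.0 kcal/mol at PBE0-D3(BJ)/def2-TZVP and 31.5 kcal/mol at ωB97M-V/def2-TZVP. The blind forecast of 17.0 kcal/mol for the barrier in electronic energy above the separated molecules at ωB97M-V/def2-TZVP//B3LYP-D3(BJ)/def2-SVP in the gas phase came out 14.5 kcal/mol too low.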